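I begin with the drawing: `C1C[C@@H:7]([O:2][C:5](=[O:1])C)[C@@H:3](CC1)N1C=N[C@@H](c2ccccc2)C1>>C[C:5](=[O:2])[OH:1].c1([C@@H]2N=CN([C:3]3CCCC[CH:7]=3)C2)ccccc1`. C7 carries the acetate oxygen O2. C5 is the carbonyl carbon of that acetate, and it holds O1 as its double-bonded oxygen, O2 as its single-bonded oxygen, and a methyl group. C7 and C3 are neighbours in a carbon ring. That ring has six members. C3 carries H3 and a nitrogen of a second ring. This second ring has five members, two of them nitrogens, and it bears a phenyl group.

The drawing shows a loss of acetic acid from an acetate.

Now I list the changes. O1-H3 forms. O2-C7 breaks. C3-H3 breaks. So H3 leaves C3 and ends up on O1, while O2 leaves C7. C5-O1 falls to a single bond. C5-O2 becomes double. C7-C3 becomes double. That is the bookkeeping, and I move on.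

Three questions are open. How long are the three reacting bonds at the transition state? What bond orders go with those lengths? How high is the climb?

I take the lengths. In the reactant I see O2-C7 measuring 1.44 Å at the reactant end of the path and C3-H3 measuring 1.09 Å at the start of the path. In the acid I see O1-H3 measuring 0.98 Å at the product end. Between those pictures the calculation places O1-H3 at 1.32 Å and O2-C7 at 2.02 Å and C3-H3 at 1.30 Å at the saddle point.

Next come the bond orders. For this question, the Wiberg bond orders are those of GFN2-xTB. The two bonds to H3 show an O1-H3 bond order of 0.34 at the transition state and a C3-H3 bond order of 0.47. The bond to the leaving oxygen shows an O2-C7 bond order of 0.30. Inside the acetate unit I read a C5-O1 bond order of 1.39 and a C5-O2 bond order of 1.49. The ring bond shows a C7-C3 bond order of 1.31.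

That settles the geometry, and I turn to energy. For the energies, barriers start from the minimum at the start of the path, in gas-phase electronic energy. Both energies and geometries are those of OrbMol v2, a neural network potential. The potential was trained to match ωB97M-V in def2-TZVPD. The electronic energies were corrected by a small network trained on related steps at the potential's target DFT level.

How high is the climb? The calculation yields a 49.3 kcal/mol barrier. The barrier rests on one initial conformer.

Where does the step finish? I write down an energy change of 4.4 kcal/mol between the minima at either end, the products lying together as one complex. Electronic energies hold no zero-point energy, and a hydrogen moves in this step.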